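How high is the barrier when `C=CCSC(=C)c1ccco1` rearranges to `C=CCCC(=S)c1ccco1` through a chair transition state, and how high through a boat?

Let us begin with what the drawing shows, before any energy comes in. In `c1coc([C:6]([S:2][CH2:8][CH:3]=[CH2:9])=[CH2:7])c1` the sulfur S2 has two neighbours, C6 and C8. C6 carries the furan ring and is double-bonded to C7, a terminal methylene end. C8 is a methylene group joined to C3, and C3 is double-bonded to C9, the other terminal methylene end. Read along the chain and you meet six atoms in a row: C7, C6, S2, C8, C3, C9. The two ends of that row, C7 and C9, bear nothing beyond their hydrogens and their one neighbour in the row.

Now write out the change: `c1coc([C:6]([S:2][CH2:8][CH:3]=[CH2:9])=[CH2:7])c1>>c1coc([C:6](=[S:2])[CH2:7][CH2:9][CH:3]=[CH2:8])c1`. The new bond C7-C9 forms and closes the row into a ring, and S2-C8 breaks. Along the way C6-S2 rises to a double bond, and so does C8-C3. C7-C6 drops to a single bond, and so does C3-C9. The furan ring stays on C6 throughout, and in the product it stands next to the carbon-sulfur double bond.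

So where is the fork? Both paths make and break exactly these bonds, and in both the reacting atoms form a ring of six atoms at the transition state. The paths go by the shape of that ring: boat on one, chair on the other.

What can be reasoned from the structures alone? Here is how a forecaster who saw only the structures would go about it. The forecaster reasoned that the two three-atom fragments would be staggered in the chair. The forecaster expected that in the boat the fragments would lie eclipsed over one another. The forecaster argued that the furan ring on C6 would conjugate in either geometry. The unsubstituted allyl end should add no penalty to the chair. The forecaster thought that the long carbon-sulfur bonds and the soft angles at sulfur would shrink the eclipsing penalty of the boat. The forecaster judged that the chair would have the lower barrier, and it guessed a definite size for the gap.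

Now to the energies: what follows is electronic energy at ωB97M-V/def2-TZVP on geometries from B3LYP-D3(BJ)/def2-SVP in the gas phase wherever nothing else is named, with each barrier counted from the reactant at its lowest located minimum. The blind forecast that the chair path would have the lower barrier holds: the barrier in electronic energy above the reactant at its lowest located minimum at ωB97M-V/def2-TZVP//B3LYP-D3(BJ)/def2-SVP in the gas phase on the boat path, 29.6 kcal/mol, is higher than that on the chair path, 23.1 kcal/mol. As to the size of the gap, the blind forecast of 3.0 kcal/mol for the gap by which the chair path would lie below the other, both barriers taken in electronic energy above the reactant at its lowest located minimum at ωB97M-V/def2-TZVP//B3LYP-D3(BJ)/def2-SVP in the gas phase, came out 3.5 kcal/mol too small.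

The chair path is favoured over the boat path, of the paths computed, and the barrier in electronic energy above the reactant at its lowest located minimum at ωB97M-V/def2-TZVP//B3LYP-D3(BJ)/def2-SVP in the gas phase of the chair path lies 6.5 kcal/mol below that of the boat path. Both paths end at the same drawn product, `C=CCCC(=S)c1ccco1`. The reaction energy in electronic energy between the separate, relaxed molecules of the two sides at ωB97M-V/def2-TZVP//B3LYP-D3(BJ)/def2-SVP in the gas phase on the boat path, -5.7 kcal/mol, and that on the chair path, -5.7 kcal/mol, are about the same.

How far have the bonds moved at each transition state? By bond order is meant the Wiberg bond order in the IAO basis, at B3LYP-D3(BJ)/def2-SVP. The transition state is central in both paths. Start with the boat. C7-C9 has covered 39% of the way to its product bond order at the boat transition state, and S2-C8 has covered 54% of the way to its product bond order. Now the chair. C7-C9 has covered 45% of the way to its product bond order at the chair transition state, and S2-C8 has covered 46% of the way to its product bond order. At the chair transition state, S2-C8 and C7-C9 are about equally far along.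

Set the two shapes side by side, one bond at a time. For the forming bond, the share of its change in bond order that C7-C9 has made at the boat transition state, 39%, is smaller than that at the chair transition state, 45%. For the breaking bond, the share of its change in bond order that S2-C8 has made at the chair transition state, 46%, is smaller than that at the boat transition state, 54%. Taking both bonds at once, the mean share of their change in bond order that the two forming and breaking bonds have made at the boat transition state, 47%, and that at the chair transition state, 46%, are about the same. The balance between the two bonds is the next question, and here the synchronicity at the boat transition state, 0.84, is smaller than that at the chair transition state, 0.99.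

One last look at the energies. The method that supplied the geometries gives its own pair of barriers: the barrier in electronic energy above the reactant at its lowest located minimum at B3LYP-D3(BJ)/def2-SVP in the gas phase on the chair path, 16.4 kcal/mol, is lower than that on the boat path, 21.5 kcal/mol.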